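I begin with what the forecaster could see, and what it could not. The forecaster saw the structures, the bonds that change, the level, the medium and what was asked. The forecaster saw no number of the calculation. I stand where it stood, and I commit to the drawing before anything else. I write the step down: `CN(C)C(=O)[c:3]1[n:4][n:6][cH:10][n:5][n:8]1.[CH:7]#[CH:9]>>CN(C)C(=O)[C@@:3]12[N:4]=[N:6][C@@H:10]([N:5]=[N:8]1)[CH:9]=[CH:7]2`.

The step drawn here, read from left to right, is a Diels-Alder reaction of an azine with an alkyne. Partner A is `CN(C)C(=O)[c:3]1[n:4][n:6][cH:10][n:5][n:8]1`, which bears C3, N4, N5, N6, N8 and C10, and partner B is `[CH:7]#[CH:9]`, which bears C7 and C9.

Now I read the drawing. Partner A is a six-membered ring, with C3, N4, N6, C10, N5 and N8 around it. C3 bears the dimethylamide group. C10 bears a hydrogen. Partner B has one triple bond, C7-C9. Two bonds form, C3-C7 and C10-C9. In the product N4-N6 and N8-N5 are drawn as double bonds, and C7-C9 is drawn as a double bond. That settles the atoms, and I keep these names from here on.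

Here the forecaster reasoned from the amide. It reasoned that the amide would lower the vacant orbital of the ring and speed the step. The forecaster thought acetylene would bring a low-lying filled orbital. The forecaster weighed the two and guessed a value for the barrier above the complex.

For the two new bonds the forecaster expected a difference. It reasoned that the amide would sit in the way at C3. It reasoned that the incoming alkyne carbon would approach C10 more readily. It expected C10-C9 to be the shorter bond at the saddle point and C3-C7 the longer one. The forecaster guessed a length for each. The forecaster reasoned that a strongly exergonic step with both new bonds still long should have an early transition state.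

Now I leave the forecast and take up the calculation. Here the level is PBE0-D3(BJ)/def2-TZVP//B3LYP-D3(BJ)/def2-SVP in the gas phase, energies are told in free energy (low modes after Grimme, 1 M) and a barrier is measured from the complex of the two partners, save where something else is named. How high is the climb? On the geometries optimised at B3LYP-D3(BJ)/def2-SVP, the saddle point's and those of the minima on both sides, the barrier in free energy (low modes after Grimme, 1 M) above the complex of the two partners in the gas phase comes to 18.1 kcal/mol at B3LYP-D3(BJ)/def2-SVP, 19.9 kcal/mol at B3LYP-D3(BJ)/def2-TZVP, 17.5 kcal/mol at M06-2X/6-31G(d), 23.0 kcal/mol at ωB97X-D/def2-TZVP and 15.5 kcal/mol at PBE0-D3(BJ)/def2-TZVP. The blind forecast of 23.0 kcal/mol for the barrier in free energy (low modes after Grimme, 1 M) above the complex of the two partners at PBE0-D3(BJ)/def2-TZVP//B3LYP-D3(BJ)/def2-SVP in the gas phase lies 7.5 kcal/mol over the calculated value.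

For the whole step the calculation yields a reaction energy of -40.2 kcal/mol at PBE0-D3(BJ)/def2-TZVP//B3LYP-D3(BJ)/def2-SVP in the gas phase, in free energy (low modes after Grimme, 1 M), between the minima at the two ends of the path.

Next comes the geometry of the saddle point, one new bond at a time. The optimised structure has C3-C7 measuring 2.20 Å at the transition state. The forecast of 2.35 Å for C3-C7 is 0.15 Å longer than the calculated value and counts as a hit. Now C10-C9. The same structure has C10-C9 measuring 2.15 Å. The forecast of 2.15 Å for C10-C9 is exactly the calculated value and counts as a hit. For scale I take the product, where the optimised structure has C3-C7 measuring 1.49 Å at the product end of the path and C10-C9 measuring 1.49 Å.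

Lengths alone leave me short of a picture of the bonding, so I want a yardstick. The bond orders are of Wiberg's kind, in the IAO basis and the charges are IAO charges, at B3LYP-D3(BJ)/def2-SVP. The new bonds show C3-C7 with a bond order of 0.30 at the transition state and C10-C9 with a bond order of 0.33. Around the ring I read C3-N8 with a bond order of 1.25 and N5-C10 with a bond order of 1.26. The other two carbon-nitrogen bonds show C3-N4 with a bond order of 1.25 and N6-C10 with a bond order of 1.26. The nitrogen pairs stand at N4-N6 with a bond order of 1.58 and N8-N5 with a bond order of 1.58. Partner B contributes C7-C9 with a bond order of 2.56.

Now I turn these into shares of the whole change. C3-C7 has covered 29% of the way to its product bond order, and C10-C9 has covered 32% of the way to its product bond order. The two forming bonds have made 30% of their change in bond order on average. C10-C9 and C3-C7 are about equally far along at the transition state, with a synchronicity of 0.95 at the transition state. The path has a single stage.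

Where does the saddle point stand on the path? The blind forecast that the transition state would be early holds: the saddle point is early.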